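`COC(=O)[c:7]1nc[cH:5][n:3][n:2]1.c1csc([C:8]#[CH:9])c1`

Start with what sits at the reacting atoms. In the six-membered triazine ring, C7 carries the methyl ester group and is bonded to N2 and to the unlabelled ring nitrogen, while C5 carries a hydrogen and is bonded to N3 and to the unlabelled ring carbon. On the alkyne, C8 carries the thiophene ring, attached through a carbon next to sulfur, and C9 is the terminal carbon with its hydrogen. As drawn, with labels: `COC(=O)[c:7]1nc[cH:5][n:3][n:2]1.c1csc([C:8]#[CH:9])c1>>COC(=O)[c:7]1nc[cH:5][c:8](-c2cccs2)[cH:9]1.[N:3]#[N:2]`. As drawn, from left to right, this step is a Diels-Alder reaction of a triazine or pyridazine with an alkyne in which dinitrogen leaves in the same kinetic step. From the saddle point the path followed at this level leads down to the aromatic ring and dinitrogen and passes the bicyclic adduct's geometry without stopping at a minimum. Two bonds form, C7-C9 and C5-C8, each joining a triazine carbon to an alkyne carbon. The orientation matters here: the hydrogen-bearing alkyne carbon goes to the ester-bearing ring carbon, and the thiophene-bearing alkyne carbon goes to the ring carbon with the hydrogen. Two bonds break, C7-N2 and N3-C5, each between a ring carbon and a ring nitrogen. N2 and N3 stay bonded to each other and leave as `[N:3]#[N:2]`. New in `COC(=O)[c:7]1[cH:9][c:8](-c2cccs2)[cH:5]cn1` is a pyridine ring, where the pair C9 and C8 takes the place of the pair N2 and N3. In that ring, C9 with its hydrogen lies between the ester-bearing C7 and the thiophene-bearing C8. Counted from the separated molecules: electronic energies, gas phase, geometries from B3LYP-D3(BJ)/def2-SVP throughout. At B3LYP-D3(BJ)/def2-SVP this step's barrier is 17.5 kcal/mol, at B3LYP-D3(BJ)/def2-TZVP 20.5 kcal/mol: a move by +3.0 kcal/mol. Computed alike, 296 steps of its class show a median move of +3.5 kcal/mol; between +2.7 kcal/mol and +5.0 kcal/mol fall eight of ten moves: this step lies inside that span. The rule to carry over to a next step of this class computed alike: barrier at B3LYP-D3(BJ)/def2-SVP plus the class's median gives the barrier at B3LYP-D3(BJ)/def2-TZVP, within 1.5 kcal/mol for eight of ten or more of the steps counted. If nothing is added, this step's barrier at B3LYP-D3(BJ)/def2-SVP is 3.0 kcal/mol off the one at B3LYP-D3(BJ)/def2-TZVP; the class's median added gives a sum of 21.0 kcal/mol, 0.5 kcal/mol away: within the allowance. This step belongs to the 296 steps counted.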